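`C[C:9](C)=[C:1](O)[NH:7][CH:5](C)[CH3:4]`

Bonds to start with. C4-C9 forms. C5-C4 breaks. That is the core of it: a methyl group, C4, leaves C5 and lands on C9. I write the whole change out to keep the labels straight: `C[C:9](C)=[C:1](O)[NH:7][CH:5](C)[CH3:4]>>C[C:9](C)(/[C:1](O)=[NH+:7]\[CH-:5]C)[CH3:4]`.

Now I read the reactant, `C[C:9](C)=[C:1](O)[NH:7][CH:5](C)[CH3:4]`. C9 carries two methyl groups and is drawn doubly bonded to C1. C1 carries the hydroxyl group and N7. N7 carries one hydrogen and C5. C5 is the middle carbon of an isopropyl group, and C4 is one of its two methyl groups.

Now the product, `C[C:9](C)(/[C:1](O)=[NH+:7]\[CH-:5]C)[CH3:4]`. C9 holds three methyl groups and C1, a tert-butyl carbon. C1-C9 drops to a single bond. The drawn double bond now lies between C1 and N7. N7 bears a formal positive charge, C5 a formal negative one. C5 keeps one methyl group and one hydrogen. I commit to that reading and move on.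

The saddle point and the minima on both sides of it were optimised at B3LYP-D3(BJ)/def2-SVP. Every other level enters as a single point on those geometries.

What is open? How high is the barrier for moving a methyl group from C5 to C9? What does the dispersion term do to it? What does a change of level do to the number? How does the product minimum stand against the reactant minimum?

I need a convention for the energies, and I fix it here: what follows is electronic energy at B3LYP-D3(BJ)/def2-SVP in the gas phase wherever nothing else is named, with each barrier counted from the minimum at the reactant end of the path.

Shifts come ahead of barriers. I begin with the dispersion term: at B3LYP-D3(BJ)/def2-SVP, in electronic energy, the D3(BJ) dispersion term lowers the barrier, counted from the minimum at the reactant end of the path, by 2.2 kcal/mol. Then the next level by name: in electronic energy in the gas phase, the change from B3LYP-D3(BJ)/def2-SVP to M06-2X/def2-TZVP//B3LYP-D3(BJ)/def2-SVP raises the barrier, counted from the minimum at the reactant end of the path, by 6.3 kcal/mol. Then the remaining one: in electronic energy in the gas phase, the change from B3LYP-D3(BJ)/def2-SVP to ωB97M-V/def2-TZVP//B3LYP-D3(BJ)/def2-SVP raises the barrier, counted from the minimum at the reactant end of the path, by 7.2 kcal/mol.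

Now the barriers themselves, in the same order of levels. The geometry's own level yields an 81.6 kcal/mol barrier in electronic energy above the minimum at the reactant end of the path at B3LYP-D3(BJ)/def2-SVP in the gas phase. With the dispersion term left out, I get an 83.8 kcal/mol barrier in electronic energy above the minimum at the reactant end of the path at B3LYP/def2-SVP//B3LYP-D3(BJ)/def2-SVP in the gas phase. The third entry is an 87.8 kcal/mol barrier in electronic energy above the minimum at the reactant end of the path at M06-2X/def2-TZVP//B3LYP-D3(BJ)/def2-SVP in the gas phase. The fourth is an 88.8 kcal/mol barrier in electronic energy above the minimum at the reactant end of the path at ωB97M-V/def2-TZVP//B3LYP-D3(BJ)/def2-SVP in the gas phase.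

The reaction energies get their own pass, same order. For the geometry's own level the calculation finds a reaction energy of 36.0 kcal/mol in electronic energy between the minima at the two ends of the path at B3LYP-D3(BJ)/def2-SVP in the gas phase. Next stands a reaction energy of 36.4 kcal/mol in electronic energy between the minima at the two ends of the path at B3LYP/def2-SVP//B3LYP-D3(BJ)/def2-SVP in the gas phase. Then comes a reaction energy of 41.1 kcal/mol in electronic energy between the minima at the two ends of the path at M06-2X/def2-TZVP//B3LYP-D3(BJ)/def2-SVP in the gas phase. The list closes with a reaction energy of 42.5 kcal/mol in electronic energy between the minima at the two ends of the path at ωB97M-V/def2-TZVP//B3LYP-D3(BJ)/def2-SVP in the gas phase.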